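`FC(F)(F)[C:1]#[N+:6][S-:5].C[C:9](C)=[N:4]C1CC1`

Start with what you can read off the drawing. In the left-hand partner, C1 carries a trifluoromethyl group and is joined by a triple bond to N6, which bears the formal plus charge. S5 stands at the end of that chain and bears the formal minus charge. In the right-hand partner, C9 carries two methyl groups and is joined by a double bond to N4, and N4 carries a cyclopropyl ring. Here is the step as drawn: `FC(F)(F)[C:1]#[N+:6][S-:5].C[C:9](C)=[N:4]C1CC1>>C[C:9]1(C)[C:1](C(F)(F)F)=[N:6][S:5][N:4]1C1CC1`. The step drawn here, read from left to right, is a 1,3-dipolar cycloaddition of a nitrile sulfide to an imine. This way round is one of two ways in which these two partners could add; calculation alone does not settle which way such partners take in an experiment.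

Now count the bonds, as you can do from the drawing alone. Two bonds form, C1-C9 and S5-N4. C1 and S5 are the two ends of the nitrile sulfide, C9 and N4 are the two atoms of the imine's double bond, so a ring closes. As drawn, C9-N4 drops to a single bond and C1-N6 drops to a double bond. The trifluoromethyl group stays on C1, the two methyl groups stay on C9, and the cyclopropyl ring stays on N4. S5, which has N6 as its one neighbour in the left-hand partner, has two neighbours in the product, N6 and N4. The product as drawn holds a five-membered ring with one sulfur, two nitrogens and two carbons, and it carries no formal charges.

Two things remain open beyond the drawing: the height of the barrier and the place of the transition state on the path. For the energies you will meet, unless something else is named, barriers are counted from the complex of the two partners and given in electronic energy, in the gas phase, at B3LYP-D3(BJ)/def2-SVP. For the bonds, by bond order is meant the Wiberg bond order in the IAO basis. The path has a single stage.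

Keep your eye on C1-C9 and S5-N4. 24% into the stretch of the path in which the bonds change, the electronic energy at B3LYP-D3(BJ)/def2-SVP in the gas phase stands at 15.9 kcal/mol above the complex of the two partners; C1-C9 is 2.32 Å long (bond order 0.19), S5-N4 is 2.67 Å long (0.16).

Where does the transition state lie? The transition state comes at 33% of the stretch of the path in which the bonds change.

How high is the barrier? The calculation gives a barrier that comes to 16.7 kcal/mol in electronic energy above the complex of the two partners at B3LYP-D3(BJ)/def2-SVP in the gas phase. Beside it stands a barrier that comes to 19.2 kcal/mol in electronic energy above the complex of the two partners at ωB97M-V/def2-TZVP//B3LYP-D3(BJ)/def2-SVP in the gas phase.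

Is this transition state early or late? Early or late is judged here by the bond orders: on average the two forming bonds have come 30% of their way at the transition state (early under 40%, late over 60%), which makes it early; the place on the way, in per cent of the stretch, is a second measure.

Now look at C1-C9 and S5-N4 once more. 99% into the stretch of the path in which the bonds change, the electronic energy at B3LYP-D3(BJ)/def2-SVP in the gas phase stands at 18.4 kcal/mol below the complex of the two partners; C1-C9 is 1.57 Å long (bond order 0.93), S5-N4 is 1.98 Å long (0.84). From the point at 99% of that stretch the energy has 8.6 kcal/mol yet to fall to the minimum at the product end of the path. For the step as a whole, the calculation has a reaction energy that comes to -27.0 kcal/mol in electronic energy between the minima at the two ends of the path at B3LYP-D3(BJ)/def2-SVP in the gas phase. This step's reaction energy is better taken from ωB97M-V/def2-TZVP, which on the same geometries gives -40.8 kcal/mol.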